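Student: Can you walk me through what happens, bond by bond, when the phenyl compound with the chlorine meets this terminal alkyne?

Tutor: Gladly. We stand at the reactant end of the path, with the two partners as drawn, and we read them atom by atom. The whole step is `Cl[C:7]#[N+:6][N-:2]c1ccccc1.FC(F)C[C:1]#[CH:8]>>FC(F)C[c:1]1[n:2](-c2ccccc2)[n:6][c:7](Cl)[cH:8]1`.

Take the molecule with the phenyl ring. A chain runs from the chlorine through C7 and N6 to N2. C7 carries the chlorine and is joined to N6 by a triple bond. N6 bears a formal positive charge, N2 bears a formal negative charge, and N2 carries the phenyl ring. So C7 and N2 are the two ends of the reacting chain, with N6 in the middle.

The other molecule has a triple bond between C1 and C8. C8 is the terminal carbon and bears a hydrogen, while C1 carries a methylene group that leads on to a difluoromethyl end.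

Now read the right-hand side. Two bonds form: C7-C8 and N2-C1. In the drawn product, C1, N2, N6, C7 and C8 make up a ring of five atoms. The chlorine stays on C7, the phenyl ring stays on N2, C8 keeps its hydrogen, and C1 keeps its side chain.

The step drawn here, read from left to right, is a 1,3-dipolar cycloaddition of a nitrile imine to an alkyne.

A few questions lie ahead: where the transition state stands, how high it is, and in what sequence the new bonds change. To answer them, we need a convention for the numbers. The level is B3LYP-D3(BJ)/def2-SVP in the gas phase and the energies are given in electronic energy, unless something else is named; a barrier is counted from the complex of the two partners. The bond orders are of Wiberg's kind, in the IAO basis.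

Where does the transition state lie? 15% of the stretch of the path in which the bonds change lies before the transition state. Judged by how far the bond changes have come at the transition state, 13% on average (under 40% early, over 60% late), the transition state is early; the per cent of the stretch says where it lies on the way, which is another measure.

Take the pairs C7 with C8 and N2 with C1, the atoms that end up bonded: the point at 15% of the stretch of the path in which the bonds change has an electronic energy at B3LYP-D3(BJ)/def2-SVP in the gas phase of 5.9 kcal/mol above the complex of the two partners, with 2.30 Å for C7-C8 (bond order 0.21), 2.67 Å for N2-C1 (0.12).

How high is the transition state? The calculation gives a 5.9 kcal/mol barrier in electronic energy above the complex of the two partners at B3LYP-D3(BJ)/def2-SVP in the gas phase. Beside it stands an 8.7 kcal/mol barrier in electronic energy above the complex of the two partners at ωB97M-V/def2-TZVP//B3LYP-D3(BJ)/def2-SVP in the gas phase.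

Do the two new bonds change together or one after the other? Along the path C7-C8 changes before N2-C1. Counted for each bond, C7-C8 reaches half of its change at 38% of the stretch of the path in which the bonds change, and N2-C1 reaches half of its change at 60% of that stretch. Along the path the bonds change in one stage.

Turn again to C7-C8 and N2-C1, at another place on the path. The point at 51% of the stretch of the path in which the bonds change has an electronic energy at B3LYP-D3(BJ)/def2-SVP in the gas phase of 18.8 kcal/mol below the complex of the two partners, with 1.66 Å for C7-C8 (bond order 0.89), 2.28 Å for N2-C1 (0.50). At 51% of that stretch the path is not yet at its end: the energy there lies 85.9 kcal/mol above the minimum at the product end of the path. The step as a whole has a reaction energy of -104.7 kcal/mol in electronic energy between the minima at the two ends of the path at B3LYP-D3(BJ)/def2-SVP in the gas phase.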